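Student: When `NNO` hands two hydrogens to `C=O`, where along the path do the four bonds to hydrogen change, and how high is the climb?

Start with the drawn structures, `[O:8]=[CH2:9].O[NH:5][NH2:1]>>[OH:8][CH3:9].[H]/[N:1]=[N:5]/O`. In `O[NH:5][NH2:1]` two nitrogens are joined to each other. N5 carries a hydroxyl group and the hydrogen H5. N1 is the end of the chain and carries H1 and one further hydrogen. In `[O:8]=[CH2:9]` the carbon C9 bears two hydrogens and is doubly bonded to the oxygen O8. The products are `[CH3:9][OH:8]` and `[H]/[N:1]=[N:5]/O`. Four bonds to hydrogen are involved: C9-H5 forms, O8-H1 forms, H5-N5 breaks and H1-N1 breaks. N5-N1 rises to a double bond and C9-O8 drops to a single bond. The reacting atoms C9, H5, N5, N1, H1 and O8 close a ring of six atoms at the transition state.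

What would one expect from these structures alone? A forecaster who saw no number reasoned that the two transfers are unlike each other. It thought that H1 moves as a proton between two electronegative atoms, and it expected this motion to be cheap. It reasoned that H5 must travel with hydride-like character to carbon, and it expected C9 to take H5 readily only once O8 is partly protonated. On the sequence it therefore expected the bond of H1 to nitrogen to change ahead of the bond of H5 to nitrogen. The forecaster assumed that a structure with only one hydrogen transferred would have no well of its own, so it expected one saddle and a path in one stage. It judged the unhindered carbonyl partner and the driving force to be helpful, and it guessed the barrier on that ground. It expected the saddle to lie midway in the bond changes.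

Now walk the path. Two conventions come in here: by bond order is meant the Wiberg bond order in the IAO basis, and the level is B3LYP-D3(BJ)/def2-SVP in the gas phase and the energies are given in electronic energy, unless something else is named; a barrier is counted from the complex of the two partners.

Look at the two hydrogens while each still sits on its nitrogen, and at their distances to C9 and O8: 24% into the stretch of the path in which the bonds change, the electronic energy at B3LYP-D3(BJ)/def2-SVP in the gas phase stands at 12.3 kcal/mol above the complex of the two partners; C9-H5 is 1.82 Å long (bond order 0.07), O8-H1 is 1.68 Å long (0.09), H5-N5 is 1.05 Å long (0.84), H1-N1 is 1.04 Å long (0.82).

The next thing to ask is where the top lies. The calculation gives that the transition state comes at 60% of the stretch of the path in which the bonds change. The climb to it comes out as a barrier of 25.8 kcal/mol in electronic energy above the complex of the two partners at B3LYP-D3(BJ)/def2-SVP in the gas phase. On the same geometries the calculation also gives a barrier of 35.1 kcal/mol in electronic energy above the complex of the two partners at ωB97M-V/def2-TZVP//B3LYP-D3(BJ)/def2-SVP in the gas phase. On the height, the blind forecast of 21.0 kcal/mol for the barrier in electronic energy above the complex of the two partners at B3LYP-D3(BJ)/def2-SVP in the gas phase came out 4.8 kcal/mol too low.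

How do the two breaking bonds stand to each other? For the hydrogen bound for carbon, H5-N5 reaches half of its change at 61% of the stretch of the path in which the bonds change. For the hydrogen bound for oxygen, H1-N1 reaches half of its change at 64% of that stretch. On the sequence, the blind forecast that H1-N1 would change before H5-N5 along the path does not hold: along the path H5-N5 and H1-N1 change together.

On the place of the saddle among the bond changes, the forecast that the transition state would be central holds: judged by how far the bond changes have come, the transition state is central.

On the shape of the path, the forecast that the path would run in one stage does not hold: the path runs in two stages through a single transition state, with no minimum between them.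

Last, look at the product end, where both hydrogens are to be sought on the carbonyl partner: 97% into the stretch of the path in which the bonds change, the electronic energy at B3LYP-D3(BJ)/def2-SVP in the gas phase stands at -0.2 kcal/mol above the complex of the two partners; C9-H5 is 1.10 Å long (bond order 0.88), O8-H1 is 0.97 Å long (0.76), H5-N5 is 1.80 Å long (0.07), H1-N1 is 1.65 Å long (0.13).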